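Which frontier orbitals do the two molecules bring to the reaction `O=[C:3]=[C:4](F)F.CC(=O)C(C)(C)[C:2]#[CH:1]>>CC(=O)C(C)(C)[C:2]1=[CH:1][C:3](=O)[C:4]1(F)F`? Partner A is `O=[C:3]=[C:4](F)F`, which bears C3 and C4, and partner B is `[CH:1]#[C:2]C(C)(C)C(C)=O`, which bears C1 and C2. The setting, unless another is named: electronic energy, ωB97X-D/def2-TZVP//B3LYP-D3(BJ)/def2-SVP, the gas phase, with a barrier measured from the complex of the two partners. Partner A offers the HOMO of partner A at -6.6 eV at B3LYP-D3(BJ)/def2-SVP and the LUMO of partner A at -2.8 eV at B3LYP-D3(BJ)/def2-SVP. Partner B offers the HOMO of partner B at -6.8 eV at B3LYP-D3(BJ)/def2-SVP and the LUMO of partner B at -0.7 eV at B3LYP-D3(BJ)/def2-SVP. Which filled orbital lies nearer to the empty orbital of the other molecule? The gap from the HOMO of partner A to the LUMO of partner B at B3LYP-D3(BJ)/def2-SVP, 5.9 eV, is larger than the gap from the HOMO of partner B to the LUMO of partner A at B3LYP-D3(BJ)/def2-SVP, 4.0 eV.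

The step drawn here, read from left to right, is a [2+2] cycloaddition of a ketene with an alkyne to a cyclobutenone.

Now the drawing. C4 carries two fluorine atoms and C3 carries the oxygen. C1 bears a hydrogen, and C2 bears a carbon with two methyl groups and an acetyl group. Two bonds have to form, C4-C2 and C3-C1. C4-C3 drops to a single bond, and the triple bond C1-C2 becomes a double bond. The product has a four-membered ring. Do the two new bonds grow at one pace, or does one of them run ahead?

Charges are IAO charges and bond orders are Wiberg bond orders in the IAO basis, at B3LYP-D3(BJ)/def2-SVP. The optimised saddle point has 2.87 Å for C4-C2 and 2.01 Å for C3-C1 at the transition state. The product carries C4-C2 measuring 1.53 Å at the product end of the path and C3-C1 measuring 1.49 Å. How far has each new bond come? C4-C2 stands at 6% of its change in bond order at the transition state, and C3-C1 stands at 31% of its change in bond order. Along the path C4-C2 lags behind C3-C1. What shape does the path take, and where on it does the saddle point stand? The path runs in two stages through a single transition state, with no minimum between them, and the saddle point is early.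

What does it cost to bend each partner into shape? The electronic distortion energy of partner A at B3LYP-D3(BJ)/def2-SVP in the gas phase, 13.4 kcal/mol, is larger than that of partner B, 2.7 kcal/mol. Against this cost stands an electronic interaction energy of -17.0 kcal/mol between the two distorted partners at the transition state at B3LYP-D3(BJ)/def2-SVP in the gas phase.

How high is the barrier? The calculation gives a barrier of 9.6 kcal/mol at ωB97X-D/def2-TZVP//B3LYP-D3(BJ)/def2-SVP in the gas phase, in electronic energy, above the complex of the two partners. And where does the step end? The path closes with a -70.7 kcal/mol reaction energy at ωB97X-D/def2-TZVP//B3LYP-D3(BJ)/def2-SVP in the gas phase, in electronic energy, between the minima at the two ends of the path.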